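`CCC(=O)[CH:1]1[N:7]=[C:9]1C`

C1 carries a hydrogen and a propanoyl group, so a ketone carbonyl sits directly next to a reacting atom. C9 carries a methyl group. N7 carries no substituent, with a single bond to C1 and a double bond to C9. The molecule holds a three-membered ring.

What is drawn to happen? The reaction as drawn is `CCC(=O)[CH:1]1[N:7]=[C:9]1C>>CCC(=O)[CH:1]=[N+:7]=[C-:9]C`. C1-C9 breaks and C1-N7 rises to a double bond. The open chain has N7 between two double bonds, with a formal plus charge on N7 and a formal minus charge on C9. Nothing else in the drawing changes.

What would one expect from these structures? The forecaster reasoned that the propanoyl group should help the open form at C1, while the methyl group at C9 would do little. The forecaster concluded that the open form should still lie above the closed ring in energy. A transition state resembling that open form would then be expected, late, with C1-C9 largely broken at the saddle point. The forecaster pictured a simple scission of a single bond along with a reorganisation of the pi system. One continuous stage through a single transition state would then be expected. Breaking a carbon-carbon bond in a small ring should be demanding. The forecaster argued that ring opening and the acyl group should bring the barrier below what an unactivated ring would need.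

Now to the path. What follows is electronic energy at B3LYP-D3(BJ)/def2-SVP in the gas phase wherever nothing else is named, with each barrier counted from the minimum at the reactant end of the path. The bond orders are of Wiberg's kind, in the IAO basis.

The bond to watch is C1-C9, the one that breaks. At 6% of the stretch of the path in which the bonds change the electronic energy at B3LYP-D3(BJ)/def2-SVP in the gas phase is 9.9 kcal/mol above the minimum at the reactant end of the path, with C1-C9 at 1.52 Å (bond order 0.90).

How far along the stretch does the change in C1-C9 reach its halfway mark? C1-C9 reaches half of its change at 60% of the stretch of the path in which the bonds change.

Where does the transition state lie? The transition state comes at 87% of that stretch. On the position of that saddle point, the blind forecast that the transition state would be late holds: judged by how far the bond change has come at the transition state, 81% (under 40% early, over 60% late), the transition state is late; the per cent of the stretch says where it lies on the way, which is another measure. At that same place on the path, at 87% of the stretch of the path in which the bonds change the electronic energy at B3LYP-D3(BJ)/def2-SVP in the gas phase is 47.2 kcal/mol above the minimum at the reactant end of the path, with C1-C9 at 2.01 Å (bond order 0.40).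

The point at 87% of that stretch is not the path's end: its energy stands 45.8 kcal/mol above the minimum at the product end of the path. The calculation gives a reaction energy in electronic energy between the minima at the two ends of the path at B3LYP-D3(BJ)/def2-SVP in the gas phase that comes to 1.4 kcal/mol.

How high is the barrier? A second evaluation yields a barrier of 49.8 kcal/mol in electronic energy above the minimum at the reactant end of the path at ωB97M-V/def2-TZVP//B3LYP-D3(BJ)/def2-SVP in the gas phase. The path itself has a barrier of 47.2 kcal/mol in electronic energy above the minimum at the reactant end of the path at B3LYP-D3(BJ)/def2-SVP in the gas phase. The blind forecast of 36.0 kcal/mol for the barrier in electronic energy above the minimum at the reactant end of the path at B3LYP-D3(BJ)/def2-SVP in the gas phase lies 11.2 kcal/mol under the calculated value.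

In how many stages does the path run? The blind forecast that the path would run in one stage holds: the path has a single stage. This step's reaction energy is better taken from ωB97M-V/def2-TZVP, which on the same geometries gives +11.7 kcal/mol.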